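Student: For `C[CH2:3][B:2]1OCCO1.C1CC1[C:8](=[O:5])[OH:4]>>C[CH3:3].C1CO[B:2]([O:5][C:8](C2CC2)=[O:4])O1`, how far does the barrier differ from one level of theory to another?

Tutor: Start with the bonds. B2-O5 and C3-H4 have to form, while B2-C3 and H4-O4 have to break. As drawn, from left to right, this step is a protonolysis of a carbon-boron bond by a carboxylic acid through a six-membered ring.

Now read the two partners from the drawing. In `C[CH2:3][B:2]1OCCO1`, B2 stands in a five-membered ring with two oxygen atoms and carries an ethyl group through C3. In `[O:5]=[C:8]([OH:4])C1CC1`, C8 bears a cyclopropyl group, the hydroxyl oxygen O4 with its hydrogen H4, and the carbonyl oxygen O5. So H4 passes from O4 to C3, and C3 leaves boron as `CC`, while B2 takes up O5 and ends in `[O:4]=[C:8]([O:5][B:2]1OCCO1)C1CC1`. In that product C8-O5 drops to a single bond and O4-C8 rises to a double bond. At the saddle point the reacting atoms form a ring of six atoms.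

The saddle point and the minima on both sides were optimised at B3LYP-D3(BJ)/def2-SVP, and every other level here is a single point on those structures. How high does the saddle point stand at that level, what does the reaction energy come to, and what do the other levels give for both?

Unless something else is named, barriers are counted from the separated molecules and given in electronic energy, in the gas phase, at B3LYP-D3(BJ)/def2-SVP. For this step the calculation yields a barrier that comes to 19.7 kcal/mol in electronic energy above the separated molecules at B3LYP-D3(BJ)/def2-SVP in the gas phase. The step as a whole has a reaction energy of -21.2 kcal/mol in electronic energy between the separate, relaxed molecules of the two sides at B3LYP-D3(BJ)/def2-SVP in the gas phase.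

Now the single points. Two of them keep the basis set of the optimisation, and the one to take up next is B3LYP/def2-SVP. It yields a barrier that comes to 26.6 kcal/mol in electronic energy above the separated molecules at B3LYP/def2-SVP//B3LYP-D3(BJ)/def2-SVP in the gas phase. Alongside stands a reaction energy of -21.4 kcal/mol in electronic energy between the separate, relaxed molecules of the two sides at B3LYP/def2-SVP//B3LYP-D3(BJ)/def2-SVP in the gas phase. Set against B3LYP-D3(BJ)/def2-SVP, B3LYP/def2-SVP//B3LYP-D3(BJ)/def2-SVP raises the barrier, counted from the separated molecules, by 6.9 kcal/mol; both barriers are in electronic energy in the gas phase.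

The other of these two has a barrier that comes to 16.2 kcal/mol in electronic energy above the separated molecules at PBE0-D3(BJ)/def2-SVP//B3LYP-D3(BJ)/def2-SVP in the gas phase. With it goes a reaction energy of -19.1 kcal/mol in electronic energy between the separate, relaxed molecules of the two sides at PBE0-D3(BJ)/def2-SVP//B3LYP-D3(BJ)/def2-SVP in the gas phase. Set against B3LYP-D3(BJ)/def2-SVP, PBE0-D3(BJ)/def2-SVP//B3LYP-D3(BJ)/def2-SVP lowers the barrier, counted from the separated molecules, by 3.5 kcal/mol; both barriers are in electronic energy in the gas phase.

Three levels remain, and each uses a different basis set from the optimisation. Two of them share one basis set, and the third has its own. What do they give?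

One of the pair has a barrier that comes to 24.6 kcal/mol in electronic energy above the separated molecules at M06-2X/6-311+G(d,p)//B3LYP-D3(BJ)/def2-SVP in the gas phase. Beside it stands a reaction energy of -18.6 kcal/mol in electronic energy between the separate, relaxed molecules of the two sides at M06-2X/6-311+G(d,p)//B3LYP-D3(BJ)/def2-SVP in the gas phase. Set against B3LYP-D3(BJ)/def2-SVP, M06-2X/6-311+G(d,p)//B3LYP-D3(BJ)/def2-SVP raises the barrier, counted from the separated molecules, by 4.9 kcal/mol; both barriers are in electronic energy in the gas phase.

The second of the pair has a barrier that comes to 27.8 kcal/mol in electronic energy above the separated molecules at ωB97X-D/6-311+G(d,p)//B3LYP-D3(BJ)/def2-SVP in the gas phase. With it goes a reaction energy of -16.1 kcal/mol in electronic energy between the separate, relaxed molecules of the two sides at ωB97X-D/6-311+G(d,p)//B3LYP-D3(BJ)/def2-SVP in the gas phase. Set against B3LYP-D3(BJ)/def2-SVP, ωB97X-D/6-311+G(d,p)//B3LYP-D3(BJ)/def2-SVP raises the barrier, counted from the separated molecules, by 8.1 kcal/mol; both barriers are in electronic energy in the gas phase.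

The remaining level has a barrier that comes to 24.0 kcal/mol in electronic energy above the separated molecules at ωB97M-V/def2-TZVP//B3LYP-D3(BJ)/def2-SVP in the gas phase. Alongside stands a reaction energy of -18.9 kcal/mol in electronic energy between the separate, relaxed molecules of the two sides at ωB97M-V/def2-TZVP//B3LYP-D3(BJ)/def2-SVP in the gas phase. Set against B3LYP-D3(BJ)/def2-SVP, ωB97M-V/def2-TZVP//B3LYP-D3(BJ)/def2-SVP raises the barrier, counted from the separated molecules, by 4.3 kcal/mol; both barriers are in electronic energy in the gas phase.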